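In `CC(C)([N+](=O)[O-])[C:4]#[CH:9]` the triple bond runs between C4 and C9. C4 is bonded to a carbon that bears two methyl groups and a nitro group, and C9 carries one hydrogen. In `C[BH:2]C` the boron atom B2 carries two methyl groups and H2. The step as drawn is `CC(C)([N+](=O)[O-])[C:4]#[CH:9].C[BH:2]C>>CC(C)([N+](=O)[O-])[C:4](=[CH2:9])[B:2](C)C`.

As drawn, from left to right, this step is a hydroboration of an alkyne by a free monomeric borane, boron and hydrogen adding to one side over four centres.

The product shows what has to change. Two bonds form, C4-B2 and C9-H2, and one breaks, B2-H2. C4-C9 is a triple bond on the left and a double bond on the right. Boron ends on C4, next to the carbon with the nitro group, and H2 ends on C9.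

How high is the barrier of this step, and how many numbers can that one saddle point carry? Unless the sentence names something else, read every energy as electronic energy at ωB97M-V/def2-TZVP on geometries from B3LYP-D3(BJ)/def2-SVP in the gas phase and every barrier as measured from the complex of the two partners. The calculation places the step at a 6.8 kcal/mol barrier above the complex of the two partners, in electronic energy at ωB97M-V/def2-TZVP//B3LYP-D3(BJ)/def2-SVP in the gas phase.

What becomes of that number as the kind of energy changes? The first added term brings an 8.1 kcal/mol barrier above the complex of the two partners, in electronic energy with zero-point energy at ωB97M-V/def2-TZVP//B3LYP-D3(BJ)/def2-SVP in the gas phase. The next kind comes out as a 6.7 kcal/mol barrier above the complex of the two partners, in enthalpy at ωB97M-V/def2-TZVP//B3LYP-D3(BJ)/def2-SVP in the gas phase.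

The free energy of activation is the difference in Gibbs free energy between the saddle point and the starting minimum, the quantity that enters the rate constant in transition state theory. For this step, the computed value is an 11.2 kcal/mol barrier above the complex of the two partners, in free energy (harmonic, 1 atm) at ωB97M-V/def2-TZVP//B3LYP-D3(BJ)/def2-SVP in the gas phase. A separate treatment of the low modes brings a 10.0 kcal/mol barrier above the complex of the two partners, in free energy (low modes after Grimme, 1 atm) at ωB97M-V/def2-TZVP//B3LYP-D3(BJ)/def2-SVP in the gas phase.

What does the choice of standard state do to these two? The harmonic treatment now comes to an 11.2 kcal/mol barrier above the complex of the two partners, in free energy (harmonic, 1 M) at ωB97M-V/def2-TZVP//B3LYP-D3(BJ)/def2-SVP in the gas phase. The treatment with the low modes comes to a 10.0 kcal/mol barrier above the complex of the two partners, in free energy (low modes after Grimme, 1 M) at ωB97M-V/def2-TZVP//B3LYP-D3(BJ)/def2-SVP in the gas phase.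

What do other levels of theory give on the same structures? With the saddle point and the minima on both sides kept as optimised at B3LYP-D3(BJ)/def2-SVP, the barrier in electronic energy above the complex of the two partners in the gas phase comes to 6.7 kcal/mol at B3LYP-D3(BJ)/def2-SVP, 7.5 kcal/mol at M06-2X/6-311+G(d,p), 2.4 kcal/mol at PBE0-D3(BJ)/def2-SVP, 8.2 kcal/mol at ωB97X-D/6-311+G(d,p) and 6.8 kcal/mol at ωB97M-V/def2-TZVP.

Three of these can then be held one at a time against the level that produced the geometries. Set against B3LYP-D3(BJ)/def2-SVP, M06-2X/6-311+G(d,p)//B3LYP-D3(BJ)/def2-SVP moves the barrier, counted from the complex of the two partners, by 0.8 kcal/mol: the two values count as about the same; both barriers are in electronic energy in the gas phase. Next in line, set against B3LYP-D3(BJ)/def2-SVP, PBE0-D3(BJ)/def2-SVP//B3LYP-D3(BJ)/def2-SVP lowers the barrier, counted from the complex of the two partners, by 4.3 kcal/mol; both barriers are in electronic energy in the gas phase. For the third, set against B3LYP-D3(BJ)/def2-SVP, ωB97X-D/6-311+G(d,p)//B3LYP-D3(BJ)/def2-SVP raises the barrier, counted from the complex of the two partners, by 1.5 kcal/mol; both barriers are in electronic energy in the gas phase.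

What remains is the medium, with four cases to go through. Going from the gas phase to a conductor-like polarizable continuum model of acetonitrile at B3LYP-D3(BJ)/def2-SVP, in electronic energy, moves the barrier, counted from the complex of the two partners, by 0.1 kcal/mol: the two values count as about the same, and going from the gas phase to the SMD (solvation model based on density) continuum model of acetonitrile at B3LYP-D3(BJ)/def2-SVP, in electronic energy, moves the barrier, counted from the complex of the two partners, by 0.1 kcal/mol: the two values count as about the same. For the other solvent, going from the gas phase to a conductor-like polarizable continuum model of toluene at B3LYP-D3(BJ)/def2-SVP, in electronic energy, moves the barrier, counted from the complex of the two partners, by 0.1 kcal/mol: the two values count as about the same, and going from the gas phase to the SMD (solvation model based on density) continuum model of toluene at B3LYP-D3(BJ)/def2-SVP, in electronic energy, moves the barrier, counted from the complex of the two partners, by 0.1 kcal/mol: the two values count as about the same.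

Where does the step lead once the saddle point is passed? The path ends in the product with boron on C4 and the new double bond between C4 and C9.

The step has a reaction energy that comes to -46.6 kcal/mol between the minima at the two ends of the path, in electronic energy at ωB97M-V/def2-TZVP//B3LYP-D3(BJ)/def2-SVP in the gas phase. It also has a reaction energy that comes to -48.6 kcal/mol between the minima at the two ends of the path, in electronic energy at B3LYP-D3(BJ)/def2-SVP in the gas phase.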